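I look at the drawing first: `C/[N+:6]([O-:1])=[CH:4]/C1CC1.C[C:5]#[C:3]CO>>C[N:6]1[O:1][C:5](C)=[C:3](CO)[C@@H:4]1C1CC1`. C4 carries a cyclopropyl group and one hydrogen. N6 carries a methyl group and is bonded to O1, with a formal plus charge on N6 and a formal minus charge on O1. On the other partner, C5 carries a methyl group and C3 carries a hydroxymethyl group. C3 and C5 share a triple bond. I commit to the bonds: C4-C3 forms, and O1-C5 forms. C4-N6 drops to a single bond, and C3-C5 drops to a double bond. The product has a ring of five atoms: O1, C5, C3, C4 and N6.

The step drawn here, read from left to right, is a 1,3-dipolar cycloaddition of a nitrone to an alkyne.

Next, the expectations from the structures. The forecaster reasoned that the alkyne would have to bend both substituents out of line. It thought that an unactivated triple bond would offer no frontier orbital that pairs well with the nitrone. The forecaster concluded that both factors should slow the addition. The forecaster reasoned that the step would trade one pi bond of each partner for two new bonds. It expected that trade to release energy. Some of that gain should go to the new ring and to the adjacent methyl and hydroxymethyl groups.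

Now I need numbers. Energies are given in electronic energy at ωB97M-V/def2-TZVP//B3LYP-D3(BJ)/def2-SVP in the gas phase and a barrier is counted from the separated molecules, unless something else is named.

For this saddle point the calculation gives a barrier of 13.3 kcal/mol in electronic energy above the separated molecules at ωB97M-V/def2-TZVP//B3LYP-D3(BJ)/def2-SVP in the gas phase. The height of the step: the blind forecast of 20.0 kcal/mol for the barrier in electronic energy above the separated molecules at ωB97M-V/def2-TZVP//B3LYP-D3(BJ)/def2-SVP in the gas phase lies 6.7 kcal/mol over the calculated value.

I go through the kinds of energy one at a time. Zero-point energy comes next, with a barrier of 14.5 kcal/mol in electronic energy with zero-point energy above the separated molecules at ωB97M-V/def2-TZVP//B3LYP-D3(BJ)/def2-SVP in the gas phase. Enthalpy follows, at a barrier of 13.8 kcal/mol in enthalpy above the separated molecules at ωB97M-V/def2-TZVP//B3LYP-D3(BJ)/def2-SVP in the gas phase. Then comes free energy, at a barrier of 28.8 kcal/mol in free energy (harmonic, 1 atm) above the separated molecules at ωB97M-V/def2-TZVP//B3LYP-D3(BJ)/def2-SVP in the gas phase.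

In Grimme's treatment, each vibration's entropy lies between that of a harmonic oscillator and that of a free rotor, the softer the vibration the closer to the rotor, while zero-point energy and enthalpy stay harmonic. This treatment brings a barrier of 28.4 kcal/mol in free energy (low modes after Grimme, 1 atm) above the separated molecules at ωB97M-V/def2-TZVP//B3LYP-D3(BJ)/def2-SVP in the gas phase.

I change the standard state next. The harmonic treatment comes to a barrier of 27.0 kcal/mol in free energy (harmonic, 1 M) above the separated molecules at ωB97M-V/def2-TZVP//B3LYP-D3(BJ)/def2-SVP in the gas phase. Grimme's treatment comes to a barrier of 26.5 kcal/mol in free energy (low modes after Grimme, 1 M) above the separated molecules at ωB97M-V/def2-TZVP//B3LYP-D3(BJ)/def2-SVP in the gas phase.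

Now the zero of the count. I move it to the complex of the two partners. From there, I have a barrier of 21.2 kcal/mol in electronic energy above the complex of the two partners at ωB97M-V/def2-TZVP//B3LYP-D3(BJ)/def2-SVP in the gas phase. The same zero yields a barrier of 23.9 kcal/mol in free energy (harmonic, 1 atm) above the complex of the two partners at ωB97M-V/def2-TZVP//B3LYP-D3(BJ)/def2-SVP in the gas phase.

I also want the gap between the two zeros. Counted from the complex of the two partners the barrier in electronic energy at B3LYP-D3(BJ)/def2-SVP in the gas phase is 11.5 kcal/mol higher than counted from the separated molecules. One caution: in a basis of this size each partner borrows the other's basis functions once the two are close, which lowers the complex and the transition state by a few kcal/mol against the separated molecules (basis-set superposition).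

Now I turn to where the step leads. The path ends with a -41.4 kcal/mol reaction energy in electronic energy between the minima at the two ends of the path at ωB97M-V/def2-TZVP//B3LYP-D3(BJ)/def2-SVP in the gas phase. The same path shows a -37.4 kcal/mol reaction energy in electronic energy between the minima at the two ends of the path at B3LYP-D3(BJ)/def2-SVP in the gas phase. The separate molecules give a -51.5 kcal/mol reaction energy in electronic energy between the separate, relaxed molecules of the two sides at ωB97M-V/def2-TZVP//B3LYP-D3(BJ)/def2-SVP in the gas phase. The blind forecast of -40.0 kcal/mol for the reaction energy in electronic energy between the separate, relaxed molecules of the two sides at ωB97M-V/def2-TZVP//B3LYP-D3(BJ)/def2-SVP in the gas phase lies 11.5 kcal/mol over the calculated value.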